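Student: How far does the barrier of this hydrogen shift depend on the level at which it is evaluated?

Let us begin with the structures, and take the reactant `N/[N:7]=[C:9](\O)N=[CH2:2]` as drawn. C2 is a terminal methylene carbon, double-bonded to a nitrogen, and H2 is one of its two hydrogens. That nitrogen is bonded to C9. C9 carries a hydroxyl group and is double-bonded to N7, and N7 in turn carries an amino group. The hydrogen that moves and the nitrogen that receives it are therefore separated by C2, the linking nitrogen and C9.

In the product `N[NH:7][C:9](O)=[N+]=[CH-:2]` the former H2 stands on N7. C2-H2 breaks and N7-H2 forms. C9-N7 drops to a single bond, and C9 is now drawn with a double bond to the central nitrogen. That nitrogen has a formal positive charge and two double bonds, and C2, left with a single hydrogen, has a formal negative charge. A neutral chain has become a chain with separated formal charges.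

Two questions are open. How high is the saddle point of this transfer above the reactant? And what does each of the other levels give for it, when the saddle point and the minima on both sides keep the geometries of the first optimisation and every other level is a single point on them?

A convention is needed for the energies: the level is B3LYP-D3(BJ)/def2-SVP in the gas phase and the energies are given in electronic energy, unless something else is named; a barrier is counted from the minimum at the reactant end of the path.

For the barrier itself, on the geometries optimised at B3LYP-D3(BJ)/def2-SVP, the saddle point's and those of the minima on both sides, the barrier in electronic energy above the minimum at the reactant end of the path in the gas phase comes to 48.0 kcal/mol at B3LYP-D3(BJ)/def2-SVP, 48.2 kcal/mol at B3LYP/def2-SVP, 48.9 kcal/mol at M06-2X/def2-TZVP and 46.7 kcal/mol at ωB97M-V/def2-TZVP.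

The reaction energy gets a paragraph of its own. At the geometry's own level the step has a reaction energy of 47.1 kcal/mol in electronic energy between the minima at the two ends of the path at B3LYP-D3(BJ)/def2-SVP in the gas phase. Without the dispersion term the calculation finds a reaction energy of 47.3 kcal/mol in electronic energy between the minima at the two ends of the path at B3LYP/def2-SVP//B3LYP-D3(BJ)/def2-SVP in the gas phase. Next comes a reaction energy of 46.5 kcal/mol in electronic energy between the minima at the two ends of the path at M06-2X/def2-TZVP//B3LYP-D3(BJ)/def2-SVP in the gas phase. The fourth level yields a reaction energy of 43.8 kcal/mol in electronic energy between the minima at the two ends of the path at ωB97M-V/def2-TZVP//B3LYP-D3(BJ)/def2-SVP in the gas phase.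

Now the shifts of the barrier against the geometry's own level, in the same order of levels. To start, going from B3LYP-D3(BJ)/def2-SVP to B3LYP/def2-SVP//B3LYP-D3(BJ)/def2-SVP, in electronic energy in the gas phase, moves the barrier, counted from the minimum at the reactant end of the path, by 0.2 kcal/mol, which counts as about the same. Then, going from B3LYP-D3(BJ)/def2-SVP to M06-2X/def2-TZVP//B3LYP-D3(BJ)/def2-SVP, in electronic energy in the gas phase, moves the barrier, counted from the minimum at the reactant end of the path, by 0.9 kcal/mol, which counts as about the same. Finally, going from B3LYP-D3(BJ)/def2-SVP to ωB97M-V/def2-TZVP//B3LYP-D3(BJ)/def2-SVP, in electronic energy in the gas phase, lowers the barrier, counted from the minimum at the reactant end of the path, by 1.3 kcal/mol.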